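`C[C:9](C)=[C:5]=O.O=[C:2]=[CH:7]c1cccs1`

Two methyl groups sit on C9 of `C[C:9](C)=[C:5]=O`, and C9 is double-bonded to C5, the central ketene carbon, which is double-bonded to oxygen. One hydrogen and a thiophene ring, attached through the ring carbon next to sulfur, sit on C7 of `O=[C:2]=[CH:7]c1cccs1`, and C7 is double-bonded to C2, the central carbon of this second ketene, which also carries a double bond to oxygen. The reaction as drawn is `C[C:9](C)=[C:5]=O.O=[C:2]=[CH:7]c1cccs1>>C[C:9]1(C)[C:5](=O)[CH:7](c2cccs2)[C:2]1=O`. The step drawn here, read from left to right, is a [2+2] cycloaddition of two ketenes to a cyclobutane-1,3-dione. Two new bonds form between the molecules, C9-C2 and C5-C7. C9-C5 drops to a single bond, and C7-C2 drops to a single bond. The product contains a new four-membered carbon ring, in which C5 and C2 are carbonyl carbons linked to each other through C9 on one side and C7 on the other. C9 now bears its two methyl groups and two ring bonds, and C7 bears its hydrogen, the thiophene ring and two ring bonds. The two barriers are taken from the separated molecules; one level serves throughout, B3LYP-D3(BJ)/def2-SVP in the gas phase, for geometries and harmonic frequencies too; in this class two molecules meet at the saddle point. Zero-point energy is what a molecule's vibrations keep at absolute zero; a barrier takes in its change from starting point to saddle point. In electronic energy the barrier is 5.3 kcal/mol, with zero-point energy 6.8 kcal/mol: this step's correction comes to +1.5 kcal/mol. Over 51 counted steps of the class: a median correction of +1.2 kcal/mol, +0.7 kcal/mol to +1.6 kcal/mol for four in five; this step's correction lies inside that range. The class's lesson for a further step: electronic barrier plus 1.2 kcal/mol for the barrier with zero-point energy; a margin of 0.5 kcal/mol covered at least four in five counted steps. 5.3 kcal/mol plus 1.2 kcal/mol makes 6.5 kcal/mol; computed: 6.8 kcal/mol; the gap, 0.3 kcal/mol, lies inside the margin.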